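In `C[C:4](=[O:7])[CH:9]=[C:10]=[O:8].C/[N:2]=[CH:1]/c1ccccc1>>C[C:4]1=[CH:9][C:10](=[O:8])[N:2](C)[C@@H:1](c2ccccc2)[O:7]1`, the bonds to be made are O7-C1 and C10-N2, and nothing has to be broken outright. The step drawn here, read from left to right, is a [4+2] cycloaddition of an alpha-oxoketene with an imine to a 2,3-dihydro-1,3-oxazin-4-one. The left side holds two molecules. The first is a chain of four carbons: a methyl group on C4, which carries O7 as a ketone oxygen, then C9 with its one hydrogen, then C10, the central carbon of the ketene unit, double-bonded to C9 on one side and to O8 on the other. The second is the imine, with a methyl group on N2 and, on C1, a hydrogen and a phenyl ring. The right side is one molecule with a six-membered ring. Its ring atoms run O7, C1, N2, C10, C9, C4 and back to O7. The new bond O7-C1 ties the ketone oxygen of the first molecule to the imine carbon, and the new bond C10-N2 ties the ketene carbon to the imine nitrogen. C1-N2 drops to a single bond. O7-C4 drops to a single bond. C9-C10 drops to a single bond, and C4-C9 rises to a double bond. C1 ends up carrying O7, N2, a hydrogen and the phenyl ring, and it is drawn as a stereocentre with one configuration. N2 carries C1, C10 and its methyl group, and with C10 and O8 it forms an amide. C4 carries the methyl group and O7 on the new ring double bond, and C9 carries its hydrogen. Only the level of the energy changes: the geometries are those of B3LYP-D3(BJ)/def2-SVP; all energies are electronic energies in the gas phase; by reaction energy is meant the difference between the separate, relaxed molecules of the two sides. At B3LYP-D3(BJ)/def2-SVP this step's reaction energy is -38.2 kcal/mol; at ωB97M-V/def2-TZVP it is -35.9 kcal/mol; the shift is +2.3 kcal/mol. Over 40 counted steps of this class, the median shift is +5.5 kcal/mol, with eight of ten between +2.3 kcal/mol and +6.3 kcal/mol; this step, one of those counted, lies at the lower end of that span. For a further step in this class, add 5.5 kcal/mol to the value at B3LYP-D3(BJ)/def2-SVP, and the result estimates its reaction energy at ωB97M-V/def2-TZVP; the margin is 3.2 kcal/mol (how far the span above reaches from its median); the margin tells how well the one level can stand in for the other in this class, not how accurate either is. This step by the rule: -38.2 kcal/mol plus 5.5 kcal/mol comes to -32.7 kcal/mol; the value computed at ωB97M-V/def2-TZVP is -35.9 kcal/mol; 3.2 kcal/mol apart, inside the margin.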